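Start with the groups on the reacting atoms in `COC(=O)[N-:1]/[N+:4](C)=[N:3]/C.O=[N+]([O-])[CH:2]=[CH2:6]>>COC(=O)[N:1]1[N:4](C)[N:3](C)[CH2:6][C@@H:2]1[N+](=O)[O-]`.

As drawn, from left to right, this step is a 1,3-dipolar cycloaddition of an azimine to an alkene.

The azimine `C/[N:3]=[N+:4](\C)[N-:1]C(=O)OC` is a chain of three nitrogens. N1, at one end, carries the negative charge and a methyl ester group attached through its carbonyl carbon. N4, in the middle, carries the positive charge and a methyl group. N3, at the other end, is joined to N4 by a double bond and carries a second methyl group. The alkene is nitroethene, `[CH2:6]=[CH:2][N+](=O)[O-]`: C2 carries the nitro group and one hydrogen, and C6 is a methylene end.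

The product `COC(=O)[N:1]1[C@@H:2]([N+](=O)[O-])[CH2:6][N:3](C)[N:4]1C` is a single molecule built on a saturated ring of five atoms, three nitrogens and two carbons. The ring atoms carry no formal charge. Two bonds are new. N3-C6 forms, joining the methyl-bearing end of the azimine to the methylene end of the alkene. N1-C2 forms, joining the ester-bearing nitrogen to the carbon with the nitro group. No bond is cut apart: N3-N4 drops to a single bond, and C6-C2 drops to a single bond. C2 now has four different neighbours, and the product is drawn as one configuration at that carbon.

All energies are electronic energies in the gas phase; the two levels differ in how the energy is computed, not in the structures: the geometries are those of B3LYP-D3(BJ)/def2-SVP; by reaction energy is meant the difference between the separate, relaxed molecules of the two sides.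

From M06-2X/def2-TZVP to ωB97M-V/def2-TZVP this step's reaction energy goes from -50.9 kcal/mol to -51.7 kcal/mol, a shift of -0.8 kcal/mol.

Among the 232 steps counted for this class, the shift has a median of -2.1 kcal/mol, eight of ten from -2.6 kcal/mol to -1.2 kcal/mol; among those counted, this step lies over that span.

For a further step in this class, take 2.1 kcal/mol off its reaction energy at M06-2X/def2-TZVP to estimate the one at ωB97M-V/def2-TZVP, with a margin of 0.9 kcal/mol, that span's farthest reach from its median; what the margin covers is the shift's spread among the counted steps, not the error of either level.

Applied to this step, the rule turns -50.9 kcal/mol into -53.0 kcal/mol (less 2.1 kcal/mol); the calculation at ωB97M-V/def2-TZVP has -51.7 kcal/mol, 1.3 kcal/mol away, outside the margin.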